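Two bonds have to change in `COC(=O)Oc1cc[c:9]([O:4][C:1](OC)=[S:8])cc1>>COC(=O)Oc1cc[c:9]([S:8][C:1](OC)=[O:4])cc1`: C9-S8 forms and C9-O4 breaks. I read the rest off the drawing. O4-C1 rises to a double bond. C1-S8 drops to a single bond. So the ring carbon C9 lets go of oxygen and takes sulfur, and C1 stays bonded to both of these atoms. C1 keeps its methoxy group. The carbonate group at the ring position opposite C9 stays as drawn on both sides. That settles the atoms.

The step drawn here, read from left to right, is a 1,3 shift of an aryl group from oxygen to sulfur in O-aryl thiono compounds.

Now my questions. How high is the saddle point between these two ends? Does that height move when I change the kind of energy? Which way does each change move it? I fix my convention before I touch a number.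

Unless something else is named, an energy here is an electronic energy at ωB97M-V/def2-TZVP on geometries from B3LYP-D3(BJ)/def2-SVP in the gas phase and a barrier is counted from the reactant at its lowest located minimum.

I start with the bare energy. The step carries a 46.0 kcal/mol barrier at ωB97M-V/def2-TZVP//B3LYP-D3(BJ)/def2-SVP in the gas phase, in electronic energy, above the reactant at its lowest located minimum.

Next I write down a 44.3 kcal/mol barrier at ωB97M-V/def2-TZVP//B3LYP-D3(BJ)/def2-SVP in the gas phase, in electronic energy with zero-point energy, above the reactant at its lowest located minimum.

I move on to enthalpy. Here the step has a 44.2 kcal/mol barrier at ωB97M-V/def2-TZVP//B3LYP-D3(BJ)/def2-SVP in the gas phase, in enthalpy, above the reactant at its lowest located minimum.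

I also want the same change on the geometry method itself, so I look there before going on. At B3LYP-D3(BJ)/def2-SVP in the gas phase, enthalpy in place of electronic energy lowers the barrier, counted from the reactant at its lowest located minimum, by 1.8 kcal/mol.

Free energy is my next stop, with every mode harmonic. The step shows a 45.4 kcal/mol barrier at ωB97M-V/def2-TZVP//B3LYP-D3(BJ)/def2-SVP in the gas phase, in free energy (harmonic, 1 atm), above the reactant at its lowest located minimum.

The low modes get their own treatment now. I note a 44.6 kcal/mol barrier at ωB97M-V/def2-TZVP//B3LYP-D3(BJ)/def2-SVP in the gas phase, in free energy (low modes after Grimme, 1 atm), above the reactant at its lowest located minimum.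

One choice remains. The standard state of a free energy for a dissolved species is the reference concentration at which that free energy is counted.

I switch to that reference. The harmonic treatment gives a 45.4 kcal/mol barrier at ωB97M-V/def2-TZVP//B3LYP-D3(BJ)/def2-SVP in the gas phase, in free energy (harmonic, 1 M), above the reactant at its lowest located minimum.

I keep the same reference for the low-mode treatment. I record a 44.6 kcal/mol barrier at ωB97M-V/def2-TZVP//B3LYP-D3(BJ)/def2-SVP in the gas phase, in free energy (low modes after Grimme, 1 M), above the reactant at its lowest located minimum.

That finishes the barrier, and I turn to where the step leads.

The geometry method gives a reaction energy of -17.0 kcal/mol at B3LYP-D3(BJ)/def2-SVP in the gas phase, in electronic energy, between the minima at the two ends of the path.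

The step has a reaction energy of -19.3 kcal/mol at ωB97M-V/def2-TZVP//B3LYP-D3(BJ)/def2-SVP in the gas phase, in electronic energy, between the minima at the two ends of the path.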